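What exactly is being compared here? One starting molecule, `C[Se@:1](=[O:7])[C:8]1([CH2:10]c2ccccc2)CC[CH2:9]1`, and two ways out of it. The molecule holds a four-membered carbon ring. One ring carbon, C8, bears both the selenium and a benzyl group, and the selenium also carries a methyl group and the oxygen O7. For the oxygen to leave with a hydrogen, that hydrogen has to come from a carbon joined to C8, and the drawing offers two kinds of such carbon: C10, the methylene carbon of the benzyl group, outside the ring, and C9, a methylene carbon inside it.

Path 1 goes through the carbon outside the ring: `C[Se@:1](=[O:7])[C:8]1([CH2:10]c2ccccc2)CCC1>>C[Se:1][OH:7].c1ccc([CH:10]=[C:8]2CCC2)cc1`. Here H10-C10 breaks, H10-O7 forms, C8-Se1 breaks, Se1-O7 drops to a single bond, and C10-C8 rises to a double bond. Path 2 goes through the ring carbon: `C[Se@:1](=[O:7])[C:8]1(Cc2ccccc2)CC[CH2:9]1>>C[Se:1][OH:7].c1ccc(C[C:8]2=[CH:9]CC2)cc1`. Here H9-C9 breaks, H9-O7 forms, C8-Se1 breaks, Se1-O7 drops to a single bond, and C9-C8 rises to a double bond, inside the ring. Both paths leave the same selenium product, `C[Se]O`. Beside it stands `C(=C1CCC1)c1ccccc1` on path 1 and `C1=C(Cc2ccccc2)CC1` on path 2. The kinds of bond are the same on each path; what differs is the carbon that gives up its hydrogen and the place of the new double bond.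

That leaves several things unknown, and each needs its own answer. How far has the hydrogen travelled at each transition state? What charge do the hydrogen and the carbon it leaves carry there? How high does each barrier stand above the shared reactant? And what do the two product sides come to?

Terms come first: the charges are IAO charges and the bond orders are of Wiberg's kind, in the IAO basis, at B3LYP-D3(BJ)/def2-SVP.

Take path 1. At its saddle point, does H10 still belong to C10, or does it belong to O7 by now? At the transition state of path 1, H10-C10 and H10-O7 are about equally far along. What, then, do the two atoms of the breaking bond carry? The calculation shows a charge of 0.23 e on H10 at the transition state of path 1 and a charge of -0.30 e on C10.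

Path 2 has to face the same two questions. Where does H9 stand between C9 and O7? At the transition state of path 2, H9-C9 and H9-O7 are about equally far along. The optimised structure has a charge of 0.23 e on H9 at the transition state of path 2 and a charge of -0.29 e on C9.

Heights can only be compared from one zero, and one convention covers what comes next: the setting, unless another is named: electronic energy, ωB97M-V/def2-TZVP//B3LYP-D3(BJ)/def2-SVP, the gas phase, with a barrier measured from the reactant at its lowest located minimum. Now the two barriers, side by side: from path 2 to path 1 the barrier in electronic energy above the reactant at its lowest located minimum at ωB97M-V/def2-TZVP//B3LYP-D3(BJ)/def2-SVP in the gas phase goes down by 1.6 kcal/mol, from 27.4 kcal/mol to 25.8 kcal/mol. Path 1 is favoured over path 2, of the paths computed.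

A gap in the barriers invites a search through the two saddle points for anything that tells them apart. Where does each one stand along its path? In the calculation, the transition state is central in both paths. What of the progress of the bonds, and the charges on the atoms that the two paths share? Here the two paths are about the same in the mean share of their change in bond order that the three forming and breaking bonds have made, the charge on C8, the charge on Se1, the charge on O7 and the synchronicity, all at the transition state.

The two paths do end in different alkenes, and that difference can be put to the test. How do the two product sides stand against the reactant? The reaction energy in electronic energy between the separate, relaxed molecules of the two sides at ωB97M-V/def2-TZVP//B3LYP-D3(BJ)/def2-SVP in the gas phase on path 2, 6.5 kcal/mol, is higher than that on path 1, 2.5 kcal/mol.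

A careful reader also asks for a second energy on the very same pair of structures, and the calculation has one: the barrier in electronic energy above the reactant at its lowest located minimum at B3LYP-D3(BJ)/def2-SVP in the gas phase on path 1, 18.3 kcal/mol, is lower than that on path 2, 19.7 kcal/mol.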